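A: Look at the structures and a first thought comes. `C[C@](c1cccc(F)c1)(c1cn([C@@H]2O[C@H](CO)[C@@H](O)[C@H](O)[C@H]2O)nn1)[OH:9].CN(C)c1cc[n+:4]([C:1](C)=O)cc1.CC(C)C(=O)[O-:6]>>C[C@](c1cccc(F)c1)(c1cn([C@@H]2O[C@H](CO)[C@@H](O)[C@H](O)[C@H]2O)nn1)[O:9][C:1](C)=O.CC(C)C(=O)[OH:6].CN(C)c1cc[n:4]cc1`

B: Which thought?

A: The forecaster thought of one dominant transition state near the tetrahedral region at C1. It expected the pyridine to leave easily.

B: Before going on, where are the charges as drawn?

A: N4 carries the positive charge of the acetyl dimethylaminopyridinium, and O6 carries the negative charge of the isobutyrate. O9 is the hydroxyl oxygen of the substrate, on a carbon bearing a methyl group, a fluorophenyl ring and a triazole ring. On the product side C1 is bonded to O9, the former H9 sits on O6 and N4 is a neutral pyridine nitrogen.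

B: How high a barrier came from that reading?

A: The forecaster pictured a tight ion pair with the carboxylate held between the cationic pyridinium and the hydroxyl group. Part of that stabilisation would be given up as the carboxylate reoriented. It thought O9 would reach C1 with difficulty from a quaternary carbon, and that this would raise the barrier above that of a primary alcohol. It expected the charge neutralisation to help, and it judged the dimethylamino-stabilised pyridinium a moderately good acyl donor with a neutral leaving group.

B: And the bonds at the saddle point?

A: The forecaster reasoned that the bond forming to the electrophilic carbon would make the oxonium-like oxygen very acidic. It expected H9 to be substantially transferred and to sit closer to O6. It expected O9-C1 to be long yet inside van der Waals contact, because C1 should be pyramidalising at that point.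

B: Now the calculation. What is the step?

A: The change drawn is an acyl transfer from an acyl pyridinium ion to an alcohol, with a carboxylate taking the proton.

B: How high is it?

A: Behind both geometries and energies stands OrbMol v2, which is a neural network potential. The potential mimics ωB97M-V/def2-TZVPD. The electronic energies were corrected by a small network taught on like steps at the potential's target DFT level. Gas-phase electronic energy is meant, measured from the path's first minimum; at the start of the path the molecules lie together as a single complex. The climb comes out as a barrier of 21.7 kcal/mol. The blind forecast of 14.0 kcal/mol for the barrier came out 7.7 kcal/mol too low. Across the whole step there is a reaction energy of -9.0 kcal/mol between the minima at either end, with the products still together as one complex. The barrier is counted from a single conformer and arrangement of the partners, and a lower one may exist.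

B: What of the new bond to C1?

A: GFN2-xTB gave the Wiberg bond orders. The product side shows O9-C1 of length 1.35 Å at the path's product end, and the saddle point shows an O9-C1 separation of 1.79 Å at the transition state. The guess of 1.75 Å for O9-C1 lay 0.04 Å too short. That bond carries a bond order of 0.49 for O9-C1.

B: And the bond to N4?

A: The reactant side shows C1-N4 of length 1.46 Å at the reactant end, and the saddle point shows C1-N4 of length 1.58 Å in the transition structure. That picture carries a bond order of 0.75 for C1-N4.

B: Where is the proton?

A: For O9-H9 the reactant side shows O9-H9 of length 0.99 Å at the reactant end, and the saddle point shows an O9-H9 length of 1.43 Å in the transition structure. That picture carries a bond order of 0.19 for O9-H9 and a bond order of 0.63 for H9-O6. The product side shows H9-O6 of length 1.06 Å at the path's end, and the saddle point shows H9-O6 of length 1.07 Å at the transition state. The forecast of 1.12 Å for H9-O6 came out 0.05 Å too long. Zero-point energy is left out of the electronic energies, while a hydrogen moves in this step. A hydrogen bond that is not drawn joins the former H9 to N4 at the end. A hydrogen bond that is not drawn joins a hydroxyl hydrogen that stays on its atom to an oxygen (two bonds from O6) at all three points. A hydrogen bond that is not drawn joins another hydroxyl hydrogen that stays on its atom to an oxygen (two bonds from O6) at all three points. The path ends with the pyridine off the carbon, and a shallow adduct in between cannot be ruled out at the reference level.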